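`[CH2:2]=[CH2:5].C1CCC([C:4](=[O:6])[O:3][OH:10])C1>>[CH2:2]1[CH2:5][O:10]1.C1CCC([C:4]([OH:6])=[O:3])C1`

`[CH2:2]=[CH2:5].Fc1c(F)c(F)c([C:4](=[O:6])[O:3][OH:10])c(F)c1F>>[CH2:2]1[CH2:5][O:10]1.Fc1c(F)c(F)c([C:4]([OH:6])=[O:3])c(F)c1F`

The pair shown is made of two reactions of a single class: from left to right as drawn, an epoxidation of an alkene by a peracid (the Prilezhaev reaction) each time.

Both the cyclopentyl member and the pentafluorophenyl member start from ethene and end with its epoxide, a three-membered ring of two carbons and one oxygen. In each, the partner of ethene on the left-hand side is a peracid, with a carbonyl carbon carrying a chain of two oxygens that ends in a hydrogen. On the right-hand side that partner has become the matching carboxylic acid. The epoxide oxygen is O10, the outer oxygen of the chain.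

The bond changes are the same in the two members. Three bonds are new on the right-hand side: C2-O10 and C5-O10, which close the epoxide, and H10-O6, which makes the hydroxyl of the acid. Two are gone: O10-H10 and O10-O3. C2-C5 drops to a single bond. In the acid part, C4-O6 drops to a single bond and O3-C4 rises to a double bond, so the carbonyl oxygen of the left-hand side is the hydroxyl oxygen of the right-hand side.

The one group that is changed is the group on C4: a ring of five saturated carbons in the cyclopentyl member, a benzene ring bearing five fluorines in the pentafluorophenyl member. On each side of both reactions, one ring carbon of this group is joined directly to C4, an atom whose bonds change. O10, C2 and C5 lie further off, and on the right-hand side they stand in a separate molecule.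

The reaction energies compared are electronic ones, for the gas phase; right-hand side less left-hand side, taken between the separate, relaxed molecules of the two sides: that is either member's reaction energy; at neither level is a structure relaxed again: reactants and products stand as optimised at B3LYP-D3(BJ)/def2-SVP; reaction energies are ranked with their signs, the more negative being the lower, and not ranked at 1.0 kcal/mol or less apart.

The cyclopentyl member has a reaction energy of -46.2 kcal/mol at B3LYP/def2-SVP, the pentafluorophenyl member one of -48.2 kcal/mol; the difference comes to 2.0 kcal/mol, and the lower value belongs to the pentafluorophenyl member.

For the reaction energy at B3LYP-D3(BJ)/def2-SVP the calculation returns -45.8 kcal/mol for the cyclopentyl member and -47.8 kcal/mol for the pentafluorophenyl member; the two differ by 2.0 kcal/mol, with the pentafluorophenyl member the lower.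

On paper, the pentafluorophenyl member's reaction forwards and the cyclopentyl member's backwards add up to an exchange, whose energy is the pentafluorophenyl member's reaction energy less the cyclopentyl member's.

Between B3LYP/def2-SVP and B3LYP-D3(BJ)/def2-SVP the shifts in reaction energy are +0.4 kcal/mol for the cyclopentyl member, +0.4 kcal/mol for the pentafluorophenyl member; the difference is -2.0 kcal/mol both times: unchanged to the tenth.

From 412 reactions of this class 570 pairs were formed and counted: a reaction energy shifts by 0.1 kcal/mol in the median, a difference by 0.1 kcal/mol (sizes only); eight in ten differences change by 0.2 kcal/mol at most; 315 pairs can be ranked at B3LYP/def2-SVP, and at B3LYP-D3(BJ)/def2-SVP the ranking is unchanged in 309, reversed in none and lost, as too close, in 6; this pair was itself counted.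

On a further pair from this class, take the difference as it stands at B3LYP/def2-SVP and use that value at B3LYP-D3(BJ)/def2-SVP: eight pairs out of ten stay within 0.2 kcal/mol; the ranking is kept in 309 of 315 ranked pairs; for a single reaction energy the median shift, 0.1 kcal/mol, is not above the 0.1 kcal/mol by which a difference changes; whether either level is right in itself, these counts do not say.

In this pair the difference is the same to the tenth at both settings, within the rule's 0.2 kcal/mol; at B3LYP/def2-SVP as at B3LYP-D3(BJ)/def2-SVP, the lower reaction energy belongs to the pentafluorophenyl member.

How often such an estimate holds was counted on some computed cases of the class; for further cases it may hold less often.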